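`CN1C[CH2:9][C:3]1(C)[C-:6]=[NH2+:4]`

Groups at the reacting atoms, straight from the drawing: C3 carries a methyl group and sits next to the ring nitrogen, which has a methyl group of its own, while C6 carries the charged nitrogen N4, in `CN1C[CH2:9][C:3]1(C)[C-:6]=[NH2+:4]>>CN1C[CH2:9][C:6]([NH2:4])=[C:3]1C`. Sorted by what happens to the bonds, this step stands with steps that start from one molecule, from a public data set, recomputed at one level, in which likewise a carbon-carbon bond forms, a carbon-carbon bond breaks, a carbon-carbon single bond becomes a double bond and a carbon-nitrogen double bond becomes a single bond. Membership goes by the changing bonds and by which of them share an atom, not by what else the molecule bears; the largest member has 9 non-hydrogen atoms. The reactant is a four-membered ring made of the ring nitrogen, a ring methylene, C9 and C3. C3 is a quaternary ring carbon: it bears the methyl group, the ring nitrogen and C9, and outside the ring it holds C6. C6 has a formal negative charge and two neighbours as drawn, with a single bond to C3 and a double bond to N4. N4 carries two hydrogens and a formal positive charge, leaving the molecule neutral overall. C9 is a methylene group bonded to C3 and to the other ring methylene. In the step, C9 changes partner within the molecule: C9-C3 breaks and C9-C6 forms. C6-N4 drops to a single bond, and C3-C6 rises to a double bond. At the saddle point C3, C6 and C9 form a three-membered ring, with N4 outside it. The product has a five-membered ring that now includes C6, and its formal charges are gone: C3 bears the methyl group and the ring nitrogen, C6 bears an amino group and C9, and the new double bond joins C3 to C6. In this class one molecule passes through the saddle point; its barriers here are measured from the minimum at the reactant end of the path, at B3LYP-D3(BJ)/def2-SVP, on that level's own geometries and harmonic frequencies, the gas ideal at 1 atm, 298.15 K. Three terms lead from the electronic barrier to the free energy of activation: zero-point energy, thermal enthalpy, and minus the temperature times the entropy, each as a change. A correction of -1.8 kcal/mol leads from this step's barrier of 29.5 kcal/mol in electronic energy to 27.7 kcal/mol in free energy. A lone molecule gives up neither its translation nor much of its rotation on the way up, so the entropy term stays small: -0.2 kcal/mol. 114 steps counted for the class: a median correction of -1.3 kcal/mol, four in five between -2.2 kcal/mol and -0.5 kcal/mol; this step's correction lies inside that range. For a further step of the class: its electronic barrier less 1.3 kcal/mol, margin 0.9 kcal/mol: enough in at least four of five counted steps. For this step the median correction gives 28.2 kcal/mol, the computed barrier 27.7 kcal/mol: a gap of 0.5 kcal/mol, inside the margin.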